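Question: how does dihydrogen add across the nitrogen-carbon double bond of the isocyanate `NC(N)N=C=O`, where along the path does the transition state lie, and how high is the barrier?

Start from the structures as drawn. In `NC(N)[N:3]=[C:7]=O` the atom N3 is joined on one side to a carbon that carries two amino groups and on the other side, by a double bond, to C7. C7 in turn is doubly bonded to the terminal oxygen. The second reactant is `[H][H]`, whose only bond is Ha-Hb. In the product `NC(N)[NH:3][CH:7]=O` N3 carries Ha and C7 carries Hb, while the carbon-oxygen double bond is still drawn. Two bonds form, N3-Ha and C7-Hb, and one bond breaks, Ha-Hb. N3-C7 drops to a single bond. The four reacting atoms N3, C7, Hb and Ha make up a ring of four atoms at the transition state.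

What would one expect from these structures alone? The forecaster reasoned that the bond of dihydrogen would have to be stretched and polarised within the four-membered arrangement, and it reasoned that this should make the addition costly. It thought that the polarity of the isocyanate should take something off the cost. The forecaster pictured C7 as the site that would take the hydride-like hydrogen, and it pictured N3 as the basic site that would take the proton-like one. The forecaster judged the nitrogen end to be the easier part of the addition, so it expected the contact of N3 with Ha to develop ahead of the stretching of dihydrogen. The transition state was expected to show a stretched dihydrogen with both new bonds only partly made, a central position. No intermediate and no shoulder were expected, so the path should run in one stage.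

Now the path itself. Two conventions are needed for it: unless something else is named, an energy here is an electronic energy at B3LYP-D3(BJ)/def2-SVP in the gas phase, and a barrier is counted from the complex of the two partners, and the bond orders are of Wiberg's kind, in the IAO basis.

Look at a point on the reactant side and ask where the two hydrogens stand relative to N3 and C7: at 25% of the stretch of the path in which the bonds change the electronic energy at B3LYP-D3(BJ)/def2-SVP in the gas phase is 39.0 kcal/mol above the complex of the two partners, with C7-Hb at 1.78 Å (bond order 0.08), N3-Ha at 1.69 Å (0.05), Ha-Hb at 0.78 Å (0.76).

Where is the top of the profile? The summit of the path corresponds to a barrier of 57.4 kcal/mol in electronic energy above the complex of the two partners at B3LYP-D3(BJ)/def2-SVP in the gas phase. A single-point energy on the same geometry yields a barrier of 59.0 kcal/mol in electronic energy above the complex of the two partners at ωB97M-V/def2-TZVP//B3LYP-D3(BJ)/def2-SVP in the gas phase. On the height, the blind forecast of 55.0 kcal/mol for the barrier in electronic energy above the complex of the two partners at B3LYP-D3(BJ)/def2-SVP in the gas phase lies 2.4 kcal/mol under the calculated value. As to the location of the saddle point, the blind forecast that the transition state would be central holds: judged by how far the bond changes have come, the transition state is central.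

Next look at the product side, where the thing to inspect is what remains between Ha and Hb and how close each hydrogen has come to its new partner: at 95% of the stretch of the path in which the bonds change the electronic energy at B3LYP-D3(BJ)/def2-SVP in the gas phase is 14.3 kcal/mol above the complex of the two partners, with C7-Hb at 1.28 Å (bond order 0.80), N3-Ha at 1.04 Å (0.83), Ha-Hb at 1.51 Å (0.01).

Do the bond changes come in separate episodes? The blind forecast that the path would run in one stage holds: along the path the bonds change in one stage. Concerning the sequence of the nitrogen-hydrogen contact and the cleavage of dihydrogen, the forecast that N3-Ha would change before Ha-Hb along the path has the bond orders leaning against it: they put Ha-Hb ahead, though the lead is not wide enough on every measure for a firm call.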